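The reactant `CC/[C:3](=[CH:7]/[CH:4]=[N:1]/C)[O:2][SiH:6](C)C` carries an ethyl group and O2 on C3, and O2 in turn bears Si6, a silicon with one hydrogen and two methyl groups. C3 is double-bonded to C7, C7 is joined by a single bond to C4, and C4 is double-bonded to N1, which bears a methyl group. This molecule is a silyl enol ether whose alkene carbon C7 is attached to an imine carbon. The product is `CC[C:3](/[CH:7]=[CH:4]\[N:1](C)[SiH:6](C)C)=[O:2]`. The step drawn here, read from left to right, is a 1,5-shift of a silyl group from oxygen to nitrogen.

The chain between the two sites of silicon has five atoms: O2, C3, C7, C4 and N1. On the product side, C3 is a ketone carbon between the ethyl group and C7, and N1 bears its methyl group, C4 and Si6. The new bond is N1-Si6, and the bond that is gone is O2-Si6. Along the chain, C3-O2 rises to a double bond, C7-C3 drops to a single bond, C4-C7 rises to a double bond, and N1-C4 drops to a single bond. As drawn, C3 and N1 stand cis across the new carbon-carbon double bond of the product.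

The geometries come from B3LYP-D3(BJ)/def2-SVP and stay the same at both levels; each reaction energy is taken between the reactant and the product, each at its lowest located minimum; the energies are electronic, in the gas phase. This step's reaction energy reads 0.7 kcal/mol at M06-2X/def2-TZVP and -0.5 kcal/mol at ωB97M-V/def2-TZVP: a shift of -1.2 kcal/mol; the reaction energy's sign turns between the two levels. Over 66 counted steps of this class, the median shift is -1.4 kcal/mol and eight of ten fall between -2.1 kcal/mol and -0.7 kcal/mol; this step is among those counted and lies inside that span. On a further step of the class, the estimate of the reaction energy at ωB97M-V/def2-TZVP is the value at M06-2X/def2-TZVP less 1.4 kcal/mol; 0.7 kcal/mol is the margin (how far that span reaches from its median); what the margin covers is the shift's spread among the counted steps, not the error of either level. Worked on this step, 0.7 kcal/mol less 1.4 kcal/mol makes -0.7 kcal/mol; at ωB97M-V/def2-TZVP the calculation gives -0.5 kcal/mol; the difference, 0.2 kcal/mol, is inside the margin.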